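Start with what sits at the reacting atoms, as drawn: `C[C:3](=[O:7])/[CH:2]=[C:6](/[N+](=O)[O-])[CH3:1]>>C/[C:3]([OH:7])=[CH:2]/[C:6]([N+](=O)[O-])=[CH2:1]`. What do you see on the left? C1 is a methyl carbon carrying H1, and it hangs on C6, which also bears the nitro group. C6 is double-bonded to C2, a carbon with one hydrogen, and C2 is joined to C3, the carbonyl carbon, which holds O7 and a second methyl group. As drawn, from left to right, this step is a [1,5] sigmatropic shift of hydrogen from a methyl group, cis to the carbonyl group, to the oxygen of an enone or enal, giving a dienol. Now, which bonds change? H1-C1 breaks and the new bond H1-O7 forms. C1-C6 rises to a double bond, and so does C2-C3, while C6-C2 drops to a single bond, as does C3-O7. What is new on the right? O7 now bears the former H1 as a hydroxyl group on C3, and C1 has become a methylene end. Electronic energies in the gas phase, barriers from the reactant at its lowest located minimum; both levels on geometries from B3LYP-D3(BJ)/def2-SVP. +0.5 kcal/mol: by so much this step's barrier moves from M06-2X/def2-TZVP, 31.3 kcal/mol, to ωB97M-V/def2-TZVP, 31.8 kcal/mol. The moves of 225 steps computed alike in its class have the median +0.5 kcal/mol; between +0.2 kcal/mol and +0.8 kcal/mol fall eight of ten moves: this step lies inside that span. What carries over to a next step computed alike is the barrier at M06-2X/def2-TZVP plus the class's median, with an allowance of 0.3 kcal/mol, as an estimate of the barrier at ωB97M-V/def2-TZVP: in eight of ten cases or more a counted step stayed within the allowance. Left as they are, this step's two barriers are 0.5 kcal/mol apart; adding the median gives 31.8 kcal/mol and leaves 0.0 kcal/mol: within the allowance. This step belongs to the 225 steps counted.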